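How high is the barrier to this turn? I start with the drawing, and I read it atom by atom. `[Br:5][c:4]1cc(C(=O)NCCN)[s:1][c:2]1-[c:9]1[cH:8]cnc2[nH]c[cH:7][c:3]21` The moving part is C2-C9. That bond joins a thiophene ring, through C2, to a six-membered ring with one nitrogen, through C9. The six-membered ring shares an edge with a pyrrole ring, and C3 sits on that edge. What happens here is a biaryl-type turn through the plane. The amide chain hangs on the thiophene carbon bonded to S1. Next to the axis, C4 bears a bromine, S1 is bare, C3 belongs to a fused ring and C8 bears a hydrogen Going through the plane brings C4 past C8 and S1 past C3 I take these neighbours as my map. All the numbers I use come from one source. OrbMol v2 (a neural network potential) provided coordinates and energies. Before I read them, I set down the blind forecast.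

The forecaster saw the drawing and the motion, and no number. It reasoned that the passage through the plane pressed bromine Br5 against H8 and S1 against H7 at the same moment. It judged both contacts softened, because the five-membered thiophene splays its substituents outward and the fused pyrrole tilts H7 away from the bond. It weighed the conjugation between the electron-rich thiophene and the electron-poor pyridine ring, and decided that this reward was too weak to beat the bromine contact, which left the minimum clearly twisted. It thought that in-plane bending of the C2-C9 bond and of bromine away from H8 relieved part of the cost, and that conjugation regained at the flat form lowered it further. It expected a modest barrier, larger than for a simple ortho-bromo biaryl on account of the sulfur contact with H7, and it set the remote amide chain aside.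

I hold that forecast beside each number as I go. How wide is the twist? The twist about C2-C9 is about 50° in the form it leaves, 0° in the transition structure and about 50° in the form it reaches. The guess for the twist at the start, 55°, lay about 5° too wide. Next I follow the axis and the angle beside it. At the saddle point C2-C9 comes to 1.48 Å; it is 1.47 Å in the form it leaves and 1.47 Å in the form it reaches. The angle C4-C2-C9 runs from 130° in the form it leaves to 133° in the transition state and to 130° in the form it reaches. At the transition state the torsion C4-C2-C9-C3 comes to 180°. How near do the atoms come? Where C4 passes C8, the nearest approach is Br5···H8 at 2.48 Å. At the transition state, where S1 meets C3, S1···H7 is down to 2.54 Å. Now I turn to the energy. The scale is gas-phase electronic energy, from the starting form, if nothing else is said. The calculation gives a 4.4 kcal/mol barrier in electronic energy. The barrier rests on a single starting conformer. On the barrier in electronic energy the forecaster offered 6.0 kcal/mol, which is 1.6 kcal/mol too high. I add one note on these numbers. The potential imitates ωB97M-V/def2-TZVPD. I also write down a barrier of 5.3 kcal/mol in free energy at 298 K, low modes treated after Grimme. The end lies at 0.1 kcal/mol in electronic energy against the start, which counts as level. In free energy at 298 K the end lies at 0.1 kcal/mol against the start. I end with the scope of the work. Only this passage was computed, not the one that brings C4 past C3.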